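`C[C:9]1=[C:7](c2ccccc2)[C@@H:1]2CC[C@H:5]1[C:3]2=[O:2]>>C[C:9]1=[CH:5]CC[CH:1]=[C:7]1c1ccccc1.[C-:3]#[O+:2]`

`C[C:9]1=[C:7](Br)[C@H:1]2CC[C@@H:5]1[C:3]2=[O:2]>>C[C:9]1=[CH:5]CC[CH:1]=[C:7]1Br.[C-:3]#[O+:2]`

As drawn, from left to right, either reaction is a cheletropic loss of carbon monoxide from a cyclic ketone to a diene.

The single change between the two structures is the group on C7: the phenyl member carries a phenyl ring there, and the bromo member carries a bromine atom. Each reactant is a bridged bicyclic ketone, built on a six-membered carbon ring that holds one carbon-carbon double bond and two adjacent methylene groups, with a carbonyl group as a one-atom bridge across the ring. C7 and C9 are the two alkene carbons, and C9 bears a methyl group. C7 is bonded to the bridgehead C1, and C9 is bonded to the bridgehead C5. The two bridgeheads are linked on one side through the two methylene carbons and on the other through the carbonyl carbon C3, which bears O2. In both reactions no new connection between atoms forms, and two bonds break, C1-C3 and C5-C3. C1-C7 rises to a double bond, C9-C5 rises to a double bond, and C7-C9 drops to a single bond. C3 and O2 depart as carbon monoxide, drawn with a triple bond, a formal negative charge on C3 and a formal positive charge on O2. The varied group stands directly next to C1, an end of a breaking bond, and on C7, an end of C1-C7. The ring product is a cyclohexadiene with the methyl group on C9 and the varied group on the adjacent C7.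

All barriers here are electronic energies in the gas phase; no lower barrier is named where the two lie within 1.0 kcal/mol; no structure is optimised anew for either level: the geometries are those of B3LYP-D3(BJ)/def2-SVP; the zero of both barriers is the reactant at its lowest located minimum.

At M06-2X/def2-TZVP one finds a barrier of 37.2 kcal/mol for the phenyl member and of 36.1 kcal/mol for the bromo member; the gap is 1.1 kcal/mol, and the lower barrier is the bromo member's.

At ωB97M-V/def2-TZVP the barrier is 39.6 kcal/mol for the phenyl member and 38.7 kcal/mol for the bromo member; with 0.9 kcal/mol between the two, the barriers are too close to call.

Going from M06-2X/def2-TZVP to ωB97M-V/def2-TZVP, the barrier of the phenyl member moves by +2.4 kcal/mol, that of the bromo member by +2.6 kcal/mol: the gap (the bromo member's barrier less the phenyl member's) goes from -1.1 kcal/mol to -0.9 kcal/mol and so moves by 0.2 kcal/mol.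

Among 320 counted pairs that 264 reactions of the class form, the sizes of the moves have these medians: 2.4 kcal/mol for a barrier, 0.2 kcal/mol for a gap; for eight of ten gaps the move is 0.4 kcal/mol or less; 144 of the pairs have a gap that is called at M06-2X/def2-TZVP: at ωB97M-V/def2-TZVP the order is kept in 123 of these, turned round in none and too close to call in 21; the count holds this pair too.

For a further pair of this class, the gap at ωB97M-V/def2-TZVP is estimated as the gap at M06-2X/def2-TZVP, plus or minus 0.4 kcal/mol in eight cases of ten; a barrier by itself moves by 2.4 kcal/mol in the median, at least twice as far as a gap (0.2 kcal/mol); how true either level is lies outside these numbers.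

The gap of this pair moves by 0.2 kcal/mol, which lies within the 0.4 kcal/mol of eight in ten; the order of the two is called at M06-2X/def2-TZVP and too close to call at ωB97M-V/def2-TZVP.

How often such an estimate holds was counted on some computed cases of the class; for further cases it may hold less often.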